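Start from the two molecules as drawn. In `C/[N+:3]([CH2-:4])=[CH:2]\C#N` the positively charged N3 carries a methyl group and sits between two carbons: the methylene C4, which bears the negative formal charge, and C2, which holds a cyano group. In `CN(C)[CH:5]=[CH2:8]` the double bond runs from C5, which carries a dimethylamino group, to the unsubstituted methylene C8.

Which bonds have to be made? The product `CN(C)[C@H:5]1[CH2:4][N:3](C)[C@H:2](C#N)[CH2:8]1` is a five-membered ring of N3, C2, C8, C5 and C4. The bond C2-C8 forms and the bond C4-C5 forms, so the carbon with the cyano group is joined to the bare end of the alkene, and the methylene C4 to the carbon with the amino group. Within the alkene, C8-C5 drops to a single bond, and so does N3-C2 in the other molecule.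

What shape does the saddle point take, and where was it located? The transition state is the exo one, and its geometry, like those of the minima on both sides, was optimised at B3LYP-D3(BJ)/def2-SVP in the gas phase. The other levels are single points on those structures.

How is the energy counted? The convention is this: unless something else is named, an energy here is an electronic energy at B3LYP-D3(BJ)/def2-SVP in the gas phase, and a barrier is counted from the separated molecules.

What does a different basis set with the same functional do to the barrier? Here the calculation finds that in electronic energy in the gas phase, the change from B3LYP-D3(BJ)/def2-SVP to B3LYP-D3(BJ)/6-31G(d)//B3LYP-D3(BJ)/def2-SVP lowers the barrier, counted from the separated molecules, by 1.4 kcal/mol.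

What does the other functional with the original basis set do? For this saddle point, in electronic energy in the gas phase, the change from B3LYP-D3(BJ)/def2-SVP to ωB97X-D/def2-SVP//B3LYP-D3(BJ)/def2-SVP raises the barrier, counted from the separated molecules, by 1.5 kcal/mol.

How high, then, is the barrier at each of the three levels? Computed for this step, with the saddle point and the minima on both sides kept as optimised at B3LYP-D3(BJ)/def2-SVP, the barrier in electronic energy above the separated molecules in the gas phase comes to 4.9 kcal/mol at B3LYP-D3(BJ)/def2-SVP, 3.5 kcal/mol at B3LYP-D3(BJ)/6-31G(d) and 6.4 kcal/mol at ωB97X-D/def2-SVP.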